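`O=C1CC[N+:2](=[CH2:4])[N-:8]1.CN(C)C(=O)[CH:1]=[CH2:6]>>CN(C)C(=O)[C@@H:1]1[CH2:4][N:2]2CCC(=O)[N:8]2[CH2:6]1`

`O=C1CC[N+:2](=[CH2:4])[N-:8]1.COB(OC)[CH:1]=[CH2:6]>>COB(OC)[C@@H:1]1[CH2:4][N:2]2CCC(=O)[N:8]2[CH2:6]1`

Read from left to right, both reactions drawn here are of one class: each is a 1,3-dipolar cycloaddition of an azomethine imine to an alkene.

The azomethine imine is the same in the dimethylcarbamoyl member and the dimethoxyboryl member: a five-membered ring of two nitrogen atoms, two methylene carbons and a carbonyl carbon. Outside this ring, the methylene carbon C4 is double-bonded to the positively charged N2. The negatively charged N8 is bonded to N2 and to the carbonyl carbon. The alkene partner has the same frame in both members: C1 carries one hydrogen and the varied group, and C6 is a terminal methylene. In both, C4-C1 forms and N8-C6 forms. No bond breaks. C4-N2 drops to a single bond, and C1-C6 drops to a single bond. The one group that is changed stands on C1, an atom that gains a bond to C4. In the dimethylcarbamoyl member, it is joined to C1 through its carbonyl carbon, which also bears a dimethylamino nitrogen. In the dimethoxyboryl member, it is joined to C1 through boron, which also bears two methoxy groups. Each product is a bicycle of two five-membered rings that share the nitrogen-nitrogen bond. One ring is the original one with its carbonyl group; the new ring consists of C1, C4, N2, N8 and C6, and the varied group remains on C1.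

The barriers are given in electronic energy, in the gas phase; the two barriers have the same kind of zero: the separated molecules; a gap is called only where it is larger than 1.0 kcal/mol; each structure is the one optimised at B3LYP-D3(BJ)/def2-SVP, whatever the level of its energy.

The barriers at M06-2X/def2-TZVP are 3.8 kcal/mol for the dimethylcarbamoyl member and 5.5 kcal/mol for the dimethoxyboryl member, a gap of 1.7 kcal/mol with the dimethylcarbamoyl member as the lower.

The dimethylcarbamoyl member comes to a barrier of 2.8 kcal/mol at ωB97M-V/def2-TZVP, the dimethoxyboryl member to one of 4.5 kcal/mol: the dimethylcarbamoyl member has the lower barrier, by 1.7 kcal/mol.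

Going from M06-2X/def2-TZVP to ωB97M-V/def2-TZVP, the barrier of the dimethylcarbamoyl member moves by -1.0 kcal/mol, that of the dimethoxyboryl member by -1.0 kcal/mol: taken as the dimethoxyboryl member's barrier less the dimethylcarbamoyl member's, the gap is +1.7 kcal/mol before the change and after, the same to the tenth.

Across 242 counted pairs of 267 reactions in this class, the sizes of the moves have these medians: 0.7 kcal/mol for a barrier, 0.2 kcal/mol for a gap; for eight of ten gaps the move is 0.4 kcal/mol or less; the order that is called at M06-2X/def2-TZVP, in 189 pairs, stands at ωB97M-V/def2-TZVP in 182, is turned round in none and is too close to call in 7; the class's count takes in this pair too.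

As for a further pair of this class, the gap at ωB97M-V/def2-TZVP is usually found within 0.4 kcal/mol of the gap at M06-2X/def2-TZVP; a single barrier is another matter: its median move, 0.7 kcal/mol, is at least twice the gap's, 0.2 kcal/mol; the 0.4 kcal/mol comes from the spread of the gaps' moves and says nothing of the error of either level.

The gap of this pair moves by 0.0 kcal/mol, which lies within the 0.4 kcal/mol that covers eight cases of ten; the order of the two holds, with the dimethylcarbamoyl member the lower at M06-2X/def2-TZVP as at ωB97M-V/def2-TZVP.

How often such an estimate holds was counted on some computed cases of the class; for further cases it may hold less often.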